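Here is the first reaction: `C[C@H]1[CH2:8][N@@H+:11]1/[N:10]=[C:4](/[O-])O>>CC([CH3:8])/[N:11]=[N:10]\[C:4](=O)O`. Here is the second reaction: `N[C:9](=[C:2](N)N)/[CH:7]=[CH:13]/N>>N[C:9]1=[CH:7][C@H:13](N)[C:2]1(N)N`.

The first reaction starts from a ring of three atoms: the methylene carbon C8, the nitrogen N11, and a carbon that carries a methyl group. N11 bears a positive charge. It also carries the hydrogen H11 and, outside the ring, a further nitrogen, N10. A double bond joins N10 to C4, and C4 bears two oxygens, a hydroxy group and an oxygen with a negative charge. The molecule has one plus and one minus, three bonds apart, and is neutral overall.

Six bonds change on the way to the product. N11-H11 breaks and C8-H11 forms: H11 leaves the nitrogen and ends on the methylene carbon, which becomes a methyl group. C8-N11 breaks too, and with it the ring. N10-N11 rises to a double bond, as does the bond from C4 to the negative oxygen, and C4-N10 drops to a single bond. One bond forms, then, and two break. At the saddle point three of the five named atoms form a ring, and a bond that changes lies outside it.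

What stands at the end is a chain. N11 now carries an isopropyl group, the two nitrogens share a double bond, and C4 is the carbon of a carboxylic acid group, with the formerly negative oxygen now its carbonyl oxygen. Both charges are gone, and so is the ring. The ring carbon and N11 are drawn with a defined configuration in the reactant; the product has no such centre.

Counted off the drawing, the reactant has eight bonds to hydrogen: three in the methyl group, one on the carbon that bears it, two on C8, one on N11 and one in the hydroxy group. All barriers here stand at ωB97M-V/def2-TZVP on geometries from B3LYP-D3(BJ)/def2-SVP in the gas phase; each barrier is counted from the minimum at the reactant end of the path. Temperature 298.15 K; zero-point and thermal terms from a frequency calculation at B3LYP-D3(BJ)/def2-SVP. From electronic energy to free energy, the first reaction's barrier in kcal/mol reads 33.2 (electronic energy), 28.6 (zero-point energy added), 28.8 (enthalpy), 28.1 (free energy, harmonic, 1 atm), 28.3 (free energy, low modes after Grimme, 1 M).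

The second reaction starts from a chain of four carbons, running C2, C9, C7, C13. Double bonds join C2 to C9 and C7 to C13, and a single bond joins C9 to C7. The chain is a diene. Four amino groups stand on it: two on C2, one on C9 and one on C13. C7 and C13 each carry one hydrogen too, and C2 and C9 carry none. The molecule has no formal charge anywhere.

Four bonds change. C2-C13 forms, and this one new bond joins the two ends of the chain into a ring of four carbons. C2-C9 drops to a single bond, C7-C13 drops to a single bond, and C9-C7 rises to a double bond. No bond breaks in this reaction. At the transition state the reacting atoms form a ring of four atoms.

The product is a cyclobutene. Its double bond now lies between C9 and C7, with one amino group on C9. C13 is a ring carbon with an amino group and a hydrogen, drawn with a defined configuration, and C2 keeps both its amino groups. Every amino group ends on the carbon where it began.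

By the drawing, the reactant has ten bonds to hydrogen: eight in the four amino groups, one on C7 and one on C13. The second reaction's barrier in kcal/mol: electronic energy 33.0; with zero-point energy 31.7; enthalpy 31.3; free energy (harmonic, 1 atm) 32.7; free energy (low modes after Grimme, 1 M) 32.5.

Each arrow in the two drawings has one molecule at its tail and one at its head. A move of the standard state from 1 atm to 1 M changes neither free-energy barrier: one species goes in and one saddle point comes out in each reaction. What is left of the last step once the standard state is set aside, about +0.2 in the first reaction and about -0.1 kcal/mol in the second, is the low modes' treatment after Grimme.

The drawings also show what the two reactions share. Each has four carbon atoms and four further heavy atoms: two nitrogens and two oxygens in the first reaction, four nitrogens in the second. Each molecule is neutral overall at both ends of its arrow. In much else they part. The first reactant holds a ring and its product none; the second reactant holds no ring and its product one. The first reaction starts with two formal charges and ends with none, while the second has none at either end. A bond between two heavy atoms breaks in the first reaction; in the second every such bond stays, and all the bonds that change join carbon to carbon. The first reaction brings a double bond between two nitrogens and a carbon-oxygen double bond into being, and the second brings a ring of four carbons. Read next to each other, the two drawings can be sorted by what happens at the changing atoms.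

In the first reaction a hydrogen is among the atoms whose bonds form or break, in the second reaction none is; both start from one molecule and end as one; the two are paired because their electronic barriers lie within 5.0 kcal/mol, their heavy atoms within three, they share no molecule and are not of one class. In electronic energy the two barriers lie within 1.0 kcal/mol of each other; in free energy (low modes after Grimme, 1 M) the second reaction's is the higher by 4.2 kcal/mol. Zero-point energy gives -3.3, the step to enthalpy +0.6, the step to free energy -2.1 and the last step +0.4 kcal/mol to the first reaction's barrier less the second's: in sum -4.4 kcal/mol, from +0.2 kcal/mol in electronic energy to -4.2 kcal/mol in free energy (low modes after Grimme, 1 M); a plus raises the first reaction's barrier against the second's. Of the four steps zero-point energy moves the gap most; among pairs of this kind (a hydrogen at the changing bonds in one reaction alone; both from one molecule to one) drawn as this one is, computed alike, in which one step leads at all, it is that step in 74 of every 100; the parts of zero-point energy and of the step to enthalpy have opposite signs. With zero-point energy the first reaction's barrier changes by -4.6 and the second reaction's by -1.3 kcal/mol: the lower step, by 3.3 kcal/mol, is the first reaction's.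

N11-H11 sits on the positively charged nitrogen of the ring in the reactant, the atom that also carries N10 and is joined to C8. Above 2,500 cm-1 the first reaction has eight modes in the reactant and seven at the saddle point, the second ten and ten; in both the first count equals the number of bonds to hydrogen atoms; in the first reaction one bond to hydrogen breaks, N11-H11, and one such mode is missing at the saddle point; in the second reaction none breaks and none is missing.

Bonds to hydrogen stand on carbon, nitrogen and oxygen in the first reactant and on carbon and nitrogen in the second, and beside their stretches lies everything else. The first reaction's zero-point step has -5.2 from the modes above 2,500 cm-1 and +0.6 kcal/mol from all other modes together, the second's 0.0 and -1.3 kcal/mol: the part of the modes above 2,500 cm-1 is the lower in the first reaction, by 5.2 kcal/mol.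

Our pair has H11 on the move in one drawing, while in the other every hydrogen stays on its atom. In this pair, as in 79 of 100 of its kind, the lower zero-point step is that of the reaction with a hydrogen among the atoms whose bonds form or break; here every pair of the kind is counted, whichever step leads, and only the two zero-point steps are compared. Stretches of bonds to hydrogen make up the modes above 2,500 cm-1; the first reaction's saddle point has one such stretch fewer than the reactant, that of the bond to hydrogen that breaks, and that stretch's zero-point energy comes off the barrier; of the 5.2 kcal/mol that the modes above 2,500 cm-1 put between the two zero-point steps, all other modes together take back 1.9 kcal/mol.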